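Every bond stays in place across this step, and the start and the end carry the same drawing, with the same atoms joined in the same order. In each the step is a rotation around the bond linking two aromatic rings, by way of the flat form. We will walk through each molecule in turn and read the atoms that flank its axis before touching any energy. The source of both geometries and energies is OrbMol v2 (a neural network potential).

Begin with case A, `c1(c2ccc(cc2ncc1)Cl)NCCCNc1n[o:3][c:6](-[c:5]2[cH:4]ccc[c:7]2F)[c:2]1C(=O)[O:8]C`. C6-C5 joins an isoxazole ring to a fluorophenyl ring. A methyl ester sits on C2, and the ring carbon beside C2 holds an amino chain that ends in a chloroquinoline. Around C6-C5 of case A, C2 bears an acyl carbon, O3 is bare, C7 bears a fluorine and C4 bears a hydrogen. In the flat form of case A C2 lines up with C4, and O3 with C7. The angle between the two ring planes of case A reads 10° at the saddle point, against about 35° at the start and about 50° at the end. Keep an eye on O8, the ester oxygen that carries the methyl. Where C2 of case A passes C4, O8···H4 closes to 1.98 Å at the saddle.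

Next comes case B, `[CH2:11](C(C)C)[n:15]1[c:16](-[c:9]2[c:13](ccc[c:10]2[F:12])F)[c:14](Br)nc(c1=O)-n1nccc1`. C16-C9 joins a pyrazinone ring to a difluorophenyl ring, and a pyrazole ring hangs from the carbon beyond the carbonyl. Next to the axis of case B, C13 bears a fluorine, C10 bears a fluorine, N15 bears a methylene carbon and C14 bears a bromine. That methylene leads on to an isopropyl group, and H11 is one of its hydrogens. Going through the plane brings N15 of case B past C10 and C14 past C13. The twist of one ring against the other of case B is about 70° at the start, 6° at the transition state and about 70° at the end. Where N15 of case B passes C10, H11···F12 closes to 2.22 Å at the saddle point.

Last comes case C, `Fc1cc(C2=NCCN2C)ccc1NC(=[O:22])[c:17]1[n:24](-[c:23]2[c:18](F)cc3ccccc3[cH:20]2)[n:19]nn1`. N24-C23 joins a tetrazole ring to a fluoronaphthalene. The carbonyl on C17 belongs to an amide, whose nitrogen leads to a fluorophenyl ring carrying a methylated imidazoline. Around N24-C23 of case C, C17 bears an acyl carbon, N19 is bare, C18 bears a fluorine and C20 bears a hydrogen. Going through the plane brings C17 of case C past C20 and N19 past C18. The twist about N24-C23 of case C moves from about 60° through 3° in the transition structure to about 60°. O22 is the oxygen of that amide. On the edge where C17 of case C faces C20, the closest contact at the saddle point is O22···H20 at 1.94 Å.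

Now to your line: how do the barriers of these molecules rank?

Barriers start from the first minimum, as gas-phase electronic energy. The path through the plane gives a barrier of 4.5 kcal/mol for case A and a saddle point 10.1 kcal/mol above the start for case C. The same kind of path gives a barrier of 33.2 kcal/mol for case B. One starting conformer of each molecule was followed. Counted from the start, the final form of case A is 1.2 kcal/mol higher. One transition state was located in each molecule, and others may exist. End minus start of case B is 0.0 kcal/mol, too little to call one the lower, and the end of case C lies at 0.0 kcal/mol against the start, which counts as level. The potential approximates ωB97M-V/def2-TZVPD. With every value on the table, the answer to your line can now be stated in order. Ranked by rising barrier: case A, case C, case B. Before you carry that order away, recall the chloroquinoline chain of case A, the pyrazole of case B and the imidazoline of case C. The molecules differ in more than the groups next to the axis.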